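`C[C:5]([CH3:1])=[C:8](C)[CH-:2][N+:7]#[C:6]c1ccc(C#N)cc1>>C[C:5](=[CH2:1])/[C:8](C)=[CH:2]\[N:7]=[CH:6]\c1ccc(C#N)cc1`

`C[C:5]([CH3:1])=[C:8](C)[CH-:2][N+:7]#[C:6]C#N>>C[C:5](=[CH2:1])/[C:8](C)=[CH:2]\[N:7]=[CH:6]\C#N`

Taken from left to right as drawn, each of the two reactions is a [1,6] shift of hydrogen from a methyl group, cis to the dipole on the far carbon of the vinyl group, to the nitrile carbon of a C-vinyl nitrile ylide, giving a 2-azatriene.

Common to both reactions is the six-atom chain C1, C5, C8, C2, N7, C6, with one methyl group on C5 and another on C8. The left-hand side of the 4-cyanophenyl member and of the cyano member is the ylide: C1 is a methyl carbon bearing H1, C5 and C8 are joined by a double bond, C2 carries one hydrogen and a formal negative charge, and N7 carries a formal positive charge and a triple bond to the nitrile carbon C6. The right-hand side is the neutral azatriene, in which C1 is a methylene end. The bond H1-C6 forms and H1-C1 breaks. C1-C5 rises to a double bond, C8-C2 rises to a double bond, and C5-C8 drops to a single bond. The carbon-nitrogen triple bond of the ylide appears on the right-hand side as a double bond, and both formal charges are gone. The one group that is changed stands on C6: a 4-cyanophenyl group in the 4-cyanophenyl member and a cyano group in the cyano member. It is bonded directly to an atom whose bonds change, on each side: C6 bears the group and N7 on the left-hand side, and the group, N7 and H1 on the right-hand side. The 4-cyanophenyl group is joined to C6 through a ring carbon, with its cyano group on the ring carbon opposite.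

What is compared throughout is the electronic reaction energy in the gas phase; either member's reaction energy is a difference between the reactant and the product, each at its lowest located minimum: right-hand side less left-hand side; a difference of 1.0 kcal/mol or less is too close to call; above that, the lower reaction energy is the more negative or less positive one; the four numbers rest on the structures optimised at B3LYP-D3(BJ)/def2-SVP. Taken at B3LYP-D3(BJ)/def2-SVP, the reaction energy is -25.9 kcal/mol in the 4-cyanophenyl member's case and -20.3 kcal/mol in the cyano member's, so that the 4-cyanophenyl member lies 5.6 kcal/mol lower. For the reaction energy at B3LYP-D3(BJ)/def2-TZVP the calculation returns -26.2 kcal/mol for the 4-cyanophenyl member and -21.1 kcal/mol for the cyano member, so that the 4-cyanophenyl member lies 5.1 kcal/mol lower. The difference, the cyano member's reaction energy less the 4-cyanophenyl member's, is itself a reaction energy: that of a formal exchange, the cyano member's reaction run forwards and the 4-cyanophenyl member's run backwards. The shifts from B3LYP-D3(BJ)/def2-SVP to B3LYP-D3(BJ)/def2-TZVP are -0.3 kcal/mol (the 4-cyanophenyl member) and -0.8 kcal/mol (the cyano member); the difference between the two changes by 0.5 kcal/mol, from +5.6 kcal/mol to +5.1 kcal/mol. For 123 counted pairs from 113 reactions of the class, signs aside, the median is 0.7 kcal/mol for a reaction energy's shift and 0.4 kcal/mol for a difference's change, and 0.7 kcal/mol bounds the change in eight pairs out of ten; 88 pairs can be ranked at B3LYP-D3(BJ)/def2-SVP, and at B3LYP-D3(BJ)/def2-TZVP the ranking is unchanged in 77, reversed in none and lost, as too close, in 11; this pair is one of the pairs counted for the class. For a pair of the class that was not counted, the difference at B3LYP-D3(BJ)/def2-SVP is kept as the estimate at B3LYP-D3(BJ)/def2-TZVP, with 0.7 kcal/mol either way covering eight cases out of ten; the ranking is kept in 77 of 88 ranked pairs; single reaction energies are shifted more, but less than twice as much: 0.7 kcal/mol against 0.4 kcal/mol in the median; the counts compare one setting with the other and give no verdict on either level. For this pair the rule is off by 0.5 kcal/mol, a miss within the 0.7 kcal/mol that covers eight pairs in ten; the ranking is the same both times: the 4-cyanophenyl member lies lower at B3LYP-D3(BJ)/def2-SVP and at B3LYP-D3(BJ)/def2-TZVP.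

How often such an estimate holds was counted on some computed cases of the class; for further cases it may hold less often.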